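`C[SiH2:9][CH2:4]/[CH:6]=[CH:7]/F`

Si9-C7 has to form and Si9-C4 has to break in `C[SiH2:9][CH2:4]/[CH:6]=[CH:7]/F>>C[SiH2:9][C@@H:7](F)[CH:6]=[CH2:4]`. The step drawn here, read from left to right, is a 1,3-silyl shift of an allylsilane.

Si9 carries a methyl group and two hydrogens, and it starts out on the methylene carbon C4. C4 is joined to C6, and C6 is double-bonded to C7, which carries a fluorine and a hydrogen. The drawing asks for more than the silicon's change of partner: C4-C6 rises to a double bond. C6-C7 drops to a single bond.

How many stages does the path have? In the calculation, the path runs in one stage.

How long are the two bonds to silicon at the saddle point? The optimised structure has 2.30 Å for Si9-C7 and 2.36 Å for Si9-C4 at the transition state. For comparison, the two ends of the path have Si9-C4 measuring 1.90 Å at the reactant end of the path and Si9-C7 measuring 1.92 Å at the product end of the path.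

How far has each of these bonds changed? For this question, the bond orders are of Wiberg's kind, in the IAO basis and the charges are IAO charges, at B3LYP-D3(BJ)/def2-SVP. Si9-C7 stands at 30% of its change in bond order at the transition state, and Si9-C4 stands at 75% of its change in bond order. Which of the two has come further? At the transition state, Si9-C4 is further along than Si9-C7.

What has happened meanwhile in the three-carbon chain? The saddle point has C4-C6 with a bond order of 1.28 at the transition state and C6-C7 with a bond order of 1.28.

Where between reactant and product does this structure lie? On average the two forming and breaking bonds stand at 53% of their change in bond order, and the transition state is central.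

What charge does the silicon carry on its way across the chain? Si9 starts with a charge of 0.80 e on Si9 at the reactant end of the path and has a charge of 0.89 e on Si9 at the transition state.

How high is the climb to this point? The level is ωB97M-V/def2-TZVP//B3LYP-D3(BJ)/def2-SVP in the gas phase and the energies are given in electronic energy, unless something else is named; a barrier is counted from the minimum at the reactant end of the path. The calculation gives a barrier above the minimum at the reactant end of the path, in electronic energy at ωB97M-V/def2-TZVP//B3LYP-D3(BJ)/def2-SVP in the gas phase that comes to 52.0 kcal/mol.

Where does the step end? It closes with a 5.1 kcal/mol reaction energy between the minima at the two ends of the path, in electronic energy at ωB97M-V/def2-TZVP//B3LYP-D3(BJ)/def2-SVP in the gas phase.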